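`C[S@:6]([CH2:2][C:4](C=O)=[CH2:7])=[O:3]>>C[S:6][O:3][CH2:7][C:4](C=O)=[CH2:2]`

`CC(=O)O[C:4](=[CH2:7])[CH2:2][S@@:6](C)=[O:3]>>CC(=O)O[C:4]([CH2:7][O:3][S:6]C)=[CH2:2]`

Read from left to right, both reactions drawn here are of one class: each is a [2,3]-sigmatropic rearrangement of an allylic sulfoxide or selenoxide (the Mislow-Evans type).

Swap one group on C4 and the formyl member becomes the acetoxy member: the formyl member has a formyl group there, attached through its carbon, and the acetoxy member has an acetoxy group, attached through an oxygen. The rest of the drawing is the same. Each molecule is an allylic methyl sulfoxide. S6 bears a methyl group and the oxygen O3, and its third bond runs to the methylene carbon C2. C2 is bonded to C4, and C4 is joined to the terminal methylene C7 by a double bond. In both members, C7-O3 forms and C2-S6 breaks in the same step. C4-C2 rises to a double bond, while C7-C4 and S6-O3 each drop to a single bond. At the transition state, C2, C4, C7, O3 and S6 form a ring of five atoms. C4 is the middle carbon of the allyl unit: it neither gains nor loses a bond to a neighbouring atom, and it stands next to C2 and C7, which do. Each product is an allyl methyl sulfenate ester, with C2 as the new terminal methylene, C7 bonded to O3, and the changed group still on C4.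

The kind of energy and the medium stay the same throughout: electronic energy, in the gas phase; the geometries come from B3LYP-D3(BJ)/def2-SVP for both levels; the two barriers have the same kind of zero: the reactant at its lowest located minimum; at 1.0 kcal/mol or less a gap counts as too close to call.

At M06-2X/def2-TZVP the barrier is 23.5 kcal/mol for the formyl member and 29.1 kcal/mol for the acetoxy member; between the two lies a gap of 5.6 kcal/mol, the formyl member being the lower.

For the formyl member the barrier at ωB97M-V/def2-TZVP is 24.2 kcal/mol, for the acetoxy member it is 29.4 kcal/mol; the formyl member's is the lower by 5.2 kcal/mol.

Set against M06-2X/def2-TZVP, ωB97M-V/def2-TZVP moves the formyl member's barrier by +0.7 kcal/mol and the acetoxy member's by +0.3 kcal/mol; with its sign, as the acetoxy member's barrier less the formyl member's, the gap reads +5.6 kcal/mol and then +5.2 kcal/mol: a move of 0.4 kcal/mol.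

For the 131 pairs counted in this class, which 119 reactions make up, the sizes of the moves have these medians: 0.6 kcal/mol for a barrier, 0.2 kcal/mol for a gap; for eight of ten gaps the move is 0.4 kcal/mol or less; 78 of the pairs have a gap that is called at M06-2X/def2-TZVP: at ωB97M-V/def2-TZVP the order is kept in 75 of these, turned round in none and too close to call in 3; the class's count takes in this pair too.

Turning to a further pair of the class, the estimate of the gap at ωB97M-V/def2-TZVP is the gap at M06-2X/def2-TZVP, to within 0.4 kcal/mol in eight cases of ten; against a gap's 0.2 kcal/mol, a barrier's own median move is 0.6 kcal/mol: twice as much or more; what is counted is what the change of level does to a pair's gap, not the error of either level.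

This pair's own move of the gap, 0.4 kcal/mol, lies within the 0.4 kcal/mol that covers eight cases of ten; the pair's order holds: the formyl member has the lower barrier at M06-2X/def2-TZVP and at ωB97M-V/def2-TZVP.

How often such an estimate holds was counted on some computed cases of the class; for further cases it may hold less often.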